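Groups first, straight off the drawing: in `COC(=O)[C:7]#[N+:4][N-:8]C` C7 carries the methyl ester group and N8 a methyl group, and in `CCC[C:5]#[C:3]C` C5 carries a propyl chain and C3 a methyl group; the other side is `CCC[c:5]1[c:7](C(=O)OC)[n:4][n:8](C)[c:3]1C`. As drawn, from left to right, this step is a 1,3-dipolar cycloaddition of a nitrile imine to an alkyne. The nitrile imine is an open chain of three atoms: C7, N4 and N8. C7 is triply bonded to N4, which bears the formal positive charge, and N4 is singly bonded to N8, which bears the formal negative charge. Its partner is a neutral internal alkyne: C5 and C3 share the triple bond, and neither carbon bears a hydrogen. The right-hand side is one neutral molecule, a pyrazole with a five-membered ring. Two bonds are new there: C7-C5 forms between the ester-bearing carbon and the propyl-bearing carbon, and N8-C3 forms between the methylated nitrogen and the methyl-bearing alkyne carbon. Neither triple bond of the left-hand side remains on the right-hand side; both atom pairs stay joined, now by ring bonds. Note for later: the propyl chain and the ester group land on neighbouring ring atoms, as do the two methyl groups, and N4 is the one ring atom with no group on it. Only the level of the energy changes: the geometries are those of B3LYP-D3(BJ)/def2-SVP; each reaction energy is taken between the separate, relaxed molecules of the two sides; the energies are electronic, in the gas phase. This step's reaction energy is -102.6 kcal/mol at B3LYP/def2-SVP and -112.6 kcal/mol at B3LYP-D3(BJ)/def2-SVP; that is a shift of -10.0 kcal/mol. In this class, with 384 steps counted, the shift has its median at -7.7 kcal/mol; -9.7 kcal/mol to -5.3 kcal/mol holds eight of ten; this step, one of those counted, lies under that span. Given a further step of the class, take 7.7 kcal/mol off the value at B3LYP/def2-SVP, and the result estimates its reaction energy at B3LYP-D3(BJ)/def2-SVP, with a margin of 2.4 kcal/mol, as far as that span reaches from the median; that margin is on the change of level alone. On this step: -102.6 kcal/mol less 7.7 kcal/mol gives -110.3 kcal/mol; the value computed at B3LYP-D3(BJ)/def2-SVP is -112.6 kcal/mol; 2.3 kcal/mol apart, inside the margin; a step beyond the span's end nearer the median can still lie inside the margin, which is the span's longer side.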